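The bromo member starts from the ketene `O=[C:3]=[CH:5]Br`, the methoxy member from the ketene `CO[CH:5]=[C:3]=O`. Both meet the same aldehyde, `COC(=O)OC[CH:9]=[O:2]`, whose methylene next to C9 bears the carbonate group. The one difference is the group on C5: a bromine atom in one member, a methoxy group in the other. That group sits directly on a reacting atom. C5 gains a bond to C9, the carbonyl carbon of the aldehyde, and its neighbour C3, the central ketene carbon, gains a bond to the aldehyde oxygen O2. C5-C3 drops to a single bond, and C9-O2 does too. The product, `COC(=O)OC[C@H]1OC(=O)[C@H]1Br` in the bromo case, has a four-membered ring.

What should the group on C5 do to this closure? The forecaster reasoned that the decisive event would be the approach of O2 to C3. It thought of C3 as the electrophilic site of the ketene. It argued that anything pulling electron density out of the cumulated system would make C3 more willing to accept the oxygen lone pair. A bromine on C5 was thought to do exactly this. The forecaster expected the methoxy lone pair to feed electron density into the ketene and make the oxygen attack more reluctant. The forecaster concluded that the bromo member would have the lower barrier by a clear margin.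

What follows is electronic energy at ωB97M-V/def2-TZVP on geometries from B3LYP-D3(BJ)/def2-SVP in the gas phase wherever nothing else is named, with each barrier counted from the separated molecules. The blind forecast that the bromo member would have the lower barrier does not hold: the barrier in electronic energy above the separated molecules at ωB97M-V/def2-TZVP//B3LYP-D3(BJ)/def2-SVP in the gas phase for the bromo member, 18.7 kcal/mol, is higher than that for the methoxy member, 13.4 kcal/mol. For the size of the gap, the blind forecast of 4.0 kcal/mol for the gap by which the bromo member would lie below the other, both barriers taken in electronic energy above the separated molecules at ωB97M-V/def2-TZVP//B3LYP-D3(BJ)/def2-SVP in the gas phase, came out 9.3 kcal/mol too large. In the calculation, with methoxy in place of bromine on C5, the barrier in electronic energy above the separated molecules at ωB97M-V/def2-TZVP//B3LYP-D3(BJ)/def2-SVP in the gas phase of the methoxy member lies 5.3 kcal/mol below that of the bromo member. For comparison, the barrier in electronic energy above the separated molecules at B3LYP-D3(BJ)/def2-SVP in the gas phase for the methoxy member, 6.7 kcal/mol, is lower than that for the bromo member, 14.8 kcal/mol.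

What do the two transition states look like? The bond orders are of Wiberg's kind, in the IAO basis and the charges are IAO charges, at B3LYP-D3(BJ)/def2-SVP. The transition state is early in both members.

The group stands on C5. The new bond at that atom is C5-C9, the one to ask about next. The share of its change in bond order that C5-C9 has made at the transition state of the bromo member, 35%, is larger than that at the transition state of the methoxy member, 23%.

The other new bond, C3-O2, closes the ring at the atom beside the group. The share of its change in bond order that C3-O2 has made at the transition state of the bromo member, 33%, and that at the transition state of the methoxy member, 32%, are about the same.

Where does the step end? Computed from the two sides of each reaction, the reaction energy in electronic energy between the separate, relaxed molecules of the two sides at ωB97M-V/def2-TZVP//B3LYP-D3(BJ)/def2-SVP in the gas phase for the bromo member, -37.0 kcal/mol, is higher than that for the methoxy member, -43.6 kcal/mol.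

How is charge spread over the reacting atoms at the two transition states? On C5, the atom that bears the group, the charge on C5 at the transition state of the bromo member, -0.37 e, is more negative than that at the transition state of the methoxy member, -0.09 e. At the aldehyde end, the charge on C9 at the transition state of the methoxy member, 0.20 e, is more negative than that at the transition state of the bromo member, 0.23 e, and the charge on O2 at the transition state of the methoxy member, -0.41 e, is more positive than that at the transition state of the bromo member, -0.44 e. There remains C3, beside the group: the charge on C3 at the transition state of the methoxy member, 0.38 e, is more negative than that at the transition state of the bromo member, 0.48 e.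

Does the barrier go along with the charge on C3 in this pair?

In this pair the lower barrier in electronic energy above the separated molecules at ωB97M-V/def2-TZVP//B3LYP-D3(BJ)/def2-SVP in the gas phase goes with the less positive charge on C3 at the transition state.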